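Which bonds change when this isocyanide becomes a nitrile, and how high is the barrier?

Start with the groups around the reacting atoms, as the drawing gives them: `CCCc1ccc[c:7]([N+:5]#[C-:4])c1>>CCCc1ccc[c:7]([C:4]#[N:5])c1`. The step drawn here, read from left to right, is a rearrangement of an isocyanide to a nitrile.

Let us take the drawing slowly. The left-hand molecule has a benzene ring with two substituents. One is an unbranched propyl chain. The other is the isocyano group, attached at ring carbon C7 through its nitrogen, N5. One ring carbon bearing a hydrogen stands between C7 and the ring carbon that bears the propyl chain, and the other ring neighbour of C7 also bears a hydrogen. C7 itself bears no hydrogen. N5 is joined to C7 by a single bond and to C4 by a triple bond, and it is drawn with a formal positive charge. C4 is the end atom of the group: its one neighbour is N5, and it is drawn with a formal negative charge. The atom next to the ring is therefore nitrogen, and the outer atom is carbon.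

Two bonds are at stake in this step: C7-N5 breaks, and C7-C4 forms. The triple bond between C4 and N5 is drawn on both sides of the arrow, and the propyl chain and the other ring atoms are drawn unchanged. New in the nitrile is the bond from the ring to carbon: C7 now bears C4, C4 bears N5 as its triple-bonded partner, N5 is the end atom of the group, and the formal charges are gone.

Barriers from the reactant at its lowest located minimum, in electronic energy, in the gas phase, on geometries optimised at B3LYP-D3(BJ)/def2-SVP. 41.9 kcal/mol at B3LYP/def2-SVP, 42.1 kcal/mol at B3LYP-D3(BJ)/def2-SVP: this step's barrier moves by +0.2 kcal/mol between the two. Its class, 192 steps computed alike, has a median of +0.2 kcal/mol for that change, with eight of ten from -0.1 kcal/mol to +0.4 kcal/mol: this step lies inside that span. The class's median move, +0.2 kcal/mol, is small: what counts on a next step of this class computed alike is the allowance: the barrier at B3LYP/def2-SVP with the median added came within 0.3 kcal/mol of the barrier at B3LYP-D3(BJ)/def2-SVP in eight of ten or more of these steps. For this step too the sum came within the allowance: 42.1 kcal/mol, 0.0 kcal/mol from its barrier at B3LYP-D3(BJ)/def2-SVP.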